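The bonds to be made and broken are read from the named atoms of this reaction: `O=[C:7]=[NH:8].C#[C:1][CH:2](C=C)[NH2:5]>>C#[C:1][C:7](=O)[NH2:8].[H]/[N:5]=[CH:2]/C=C`.

This step is classed by the bonds that change in it: a carbon-carbon bond forms, a hydrogen-nitrogen bond forms, a carbon-carbon bond breaks, a hydrogen-nitrogen bond breaks, a carbon-nitrogen single bond becomes a double bond and a carbon-nitrogen double bond becomes a single bond; the other members are steps that start from two molecules, taken from a public data set and computed anew, that share this pattern. For the class it counts which bonds change and which of them share an atom, nothing else in the molecules; no member has more than 10 non-hydrogen atoms.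

What are the two molecules? One is isocyanic acid: C7 bears a double bond to oxygen and a double bond to N8, and N8 bears one hydrogen. The other is a primary amine: C2 bears one hydrogen, a vinyl group, the nitrogen N5 and C1, the inner carbon of an ethynyl group. N5 bears H5 and one further hydrogen.

Which bonds change between these atoms? On the carbon skeleton, C1-C2 breaks and C7-C1 forms. For the hydrogen H5, H5-N5 breaks and N8-H5 forms. Of the two carbon-nitrogen bonds, C2-N5 rises to a double bond and C7-N8 drops to a single bond. At the saddle point the reacting atoms C7, C1, C2, N5, H5 and N8 form a ring of six atoms.

What is new in the products? One is an amide: C7 bears the ethynyl group through C1, and N8 bears two hydrogens. The other is an imine: C2 bears a double bond to N5, and N5 bears one hydrogen.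

The two barriers are taken from the separated molecules; one level serves throughout, B3LYP-D3(BJ)/def2-SVP, for geometries and harmonic frequencies too; free energies are for ideal gases at 1 atm each, 298.15 K; in this class two molecules meet at the saddle point. A Gibbs free energy of activation adds to the electronic barrier the changes in zero-point energy, thermal enthalpy and, times minus the temperature, entropy. For this step the calculation gives 41.3 kcal/mol in electronic energy and 53.7 kcal/mol in free energy: its correction is +12.4 kcal/mol. By itself the entropy term is +12.6 kcal/mol: two molecules that moved freely are one unit at the saddle point, and that motion is now vibration. 91 steps of the class are counted: their median correction is +10.5 kcal/mol, and four of five run from +8.4 kcal/mol to +11.7 kcal/mol; this step's correction lies over that range. With only the electronic barrier of a further step in hand: add 10.5 kcal/mol, keep 2.1 kcal/mol as margin; at least four of five counted steps lay inside. Here: 51.8 kcal/mol by the sum, 53.7 kcal/mol by the calculation: 1.9 kcal/mol apart, inside the margin; the margin is the longer of that range's two sides from the median, so a step beyond the end nearer the median can still lie inside it. This step's electronic barrier is better taken from ωB97M-V/def2-TZVP, which on the same geometries gives 51.8 kcal/mol.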